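`C[C:2](C)=[C:3]=O.FC[C:7]#[CH:5]`

Two methyl groups sit on C2 of the ketene `C[C:2](C)=[C:3]=O`, and C3, its neighbour, bears the oxygen atom. In the alkyne `FC[C:7]#[CH:5]` the triple bond joins C5, which bears one hydrogen atom, to C7, which bears a fluoromethyl group. The fluorine atom stands on the methylene carbon attached to C7, one atom removed from the triple bond. The reaction as drawn is `C[C:2](C)=[C:3]=O.FC[C:7]#[CH:5]>>C[C:2]1(C)[C:3](=O)[CH:5]=[C:7]1CF`. The step drawn here, read from left to right, is a [2+2] cycloaddition of a ketene with an alkyne to a cyclobutenone. Each molecule brings two bonded carbon atoms to the step: C2 and C3 from the ketene, C5 and C7 from the alkyne. Two bonds form, each between one carbon atom of the ketene and one of the alkyne. C2-C7 forms between the ketene carbon that bears the two methyl groups and the alkyne carbon that bears the fluoromethyl group. C3-C5 forms between the ketene carbon that bears the oxygen atom and the alkyne carbon that bears hydrogen. C2-C3, a double bond in the ketene, drops to a single bond. C5-C7, a triple bond in the alkyne, becomes a double bond. No bond breaks as drawn: the carbon-oxygen double bond, the carbon-fluorine bond and the bond from C5 to its hydrogen atom appear on both sides of the reaction. What is new in the product is a four-membered ring, running C2, C3, C5, C7, in which C2 now has four carbon neighbours and C3 is a ring carbonyl carbon. Barriers from the separated molecules, in electronic energy, in the gas phase, on geometries optimised at B3LYP-D3(BJ)/def2-SVP. At M06-2X/def2-TZVP this step's barrier is 28.5 kcal/mol, at ωB97M-V/def2-TZVP 28.3 kcal/mol: a move by -0.2 kcal/mol. Eight of ten of the 65 steps of its class computed alike show a move between -1.5 kcal/mol and 0.0 kcal/mol, with a median of -0.9 kcal/mol: this step lies inside that span. The barrier at M06-2X/def2-TZVP with the class's median added came within 0.9 kcal/mol of the barrier at ωB97M-V/def2-TZVP in eight of ten or more of these steps: allow for as much on a next step of the class. On this step itself 28.5 kcal/mol with the median added gives 27.6 kcal/mol, 0.7 kcal/mol from the 28.3 kcal/mol at ωB97M-V/def2-TZVP: within that allowance; taken as it is, the barrier at M06-2X/def2-TZVP misses that at ωB97M-V/def2-TZVP by 0.2 kcal/mol; this step is one of the 65 steps counted.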